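The bonds to make and break stand in the drawing, `COC(=O)O[C:5](=[CH2:1])[CH2:8][O:7][C:2]#[N:6]>>COC(=O)O[C:5]([CH2:1][N:6]=[C:2]=[O:7])=[CH2:8]`: a new bond N6-C1 forms between the cyano nitrogen and a methylene carbon, and O7-C8 breaks, which takes the cyanate oxygen off the other methylene carbon. The reactant is an open-chain cyanate built on a chain of three carbons. C5 is the middle carbon of that chain; it carries a methyl carbonate through an oxygen, and it is joined by a double bond to C1, a methylene end, and by a single bond to C8, a methylene carbon that bears O7. O7 carries C2, and C2 is triple-bonded to N6. The six atoms C1, C5, C8, O7, C2 and N6 make up the ring of the transition state. In the product, an isocyanate, N6 sits on C1 and carries C2 through a double bond, C2-O7 rises to a double bond, C5-C1 drops to a single bond, and C8-C5 rises to a double bond, which leaves C8 as the new methylene end on the carbonate-bearing C5.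

For this reaction's class there is a card (the numbers of one class's reactions, counted together), made from 34 reactions that we computed ourselves; as drawn, each is a [3,3]-sigmatropic rearrangement of an allylic cyanate or thiocyanate to an isocyanate or isothiocyanate; without exception they start from an allyl cyanate. What changes across the card's reactions: the group on the middle allyl carbon of the cyanate; apart from that they are drawn alike. At ωB97M-V/def2-TZVP//B3LYP-D3(BJ)/def2-SVP in the gas phase, all energies are electronic; a barrier counts from the minimum at the reactant end of the path. The card's barriers have a median of 20.0 kcal/mol; eight of ten lie between 18.8 kcal/mol and 23.4 kcal/mol. The card checks itself: one member is left out and estimated by the median of the rest, and so each in turn; the mean miss is 1.3 kcal/mol, and for 79% of the members the estimate comes within two kcal/mol. For this reaction the estimate, the median of the other members, is 20.0 kcal/mol. Calculated, this reaction's barrier is 21.2 kcal/mol. The range of eight in ten of the card's barriers has this one inside it. By 1.2 kcal/mol the estimate is too low: a miss about as large as the card's mean error, 1.3 kcal/mol. At the saddle point, in eight of ten of the card's reactions N6-C1 measures between 2.33 Å and 2.44 Å; the card's estimate is 2.41 Å, the calculated length 2.38 Å; in eight of ten of the card's reactions O7-C8 measures between 1.97 Å and 2.07 Å; the card's estimate is 2.02 Å, the calculated length 2.02 Å.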